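I read the drawing before anything else. The starting molecule is `CC(=O)OC[CH2:4][C:8](C)([CH3:10])[S@@:2](C)=[O:6]`. C8 carries the sulfur S2, two methyl groups and a two-carbon chain that ends at the oxygen of an acetate ester. C8 itself has no hydrogen. S2 carries one methyl group and the oxygen O6. O6 stands two bonds from C8. The carbons next to C8 that hold hydrogens are the two methyl carbons and the methylene carbon C4, so O6 can reach for a hydrogen in two kinds of place.

I take the methyl route as drawn: `CC(=O)OCC[C:8](C)([CH3:10])[S@@:2](C)=[O:6]>>CC(=O)OCC[C:8](C)=[CH2:10].C[S:2][OH:6]`. H10-O6 forms, H10-C10 breaks and C8-S2 breaks. C10-C8 rises to a double bond and S2-O6 drops to a single bond. That gives the terminal alkene `C=C(C)CCOC(C)=O` and the small molecule `CSO`.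

Now the methylene route: `CC(=O)OC[CH2:4][C:8](C)(C)[S@@:2](C)=[O:6]>>CC(=O)OC[CH:4]=[C:8](C)C.C[S:2][OH:6]`. H4-O6 forms, H4-C4 breaks and C8-S2 breaks. C4-C8 rises to a double bond and S2-O6 drops to a single bond. That gives the trisubstituted alkene `CC(=O)OCC=C(C)C` and again `CSO`. Both paths make one bond and break two. They part only in the hydrogen that moves and the carbon that gives it up.

What would one expect from these structures alone? The forecaster reasoned that the trisubstituted alkene would be the more stable product and would give the methylene hydrogen path some advantage. It argued that the path through C4 would force the acetoxymethyl group to eclipse a methyl group on C8, whereas only hydrogens on C10 would eclipse the groups on C8. It reasoned that the hydrogen transfer would run ahead of the carbon-sulfur cleavage, so that the carbon giving up its hydrogen would take on negative character. The forecaster thought that a primary carbon would bear this better than a secondary one. It reasoned that methyl hydrogens would also be more exposed to the sulfinyl oxygen. The forecaster expected that these arguments would outweigh the alkene advantage and that the methyl hydrogen path would have the lower barrier.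

Now I need energies, and energies are given in electronic energy at ωB97M-V/def2-TZVP//B3LYP-D3(BJ)/def2-SVP in the gas phase and a barrier is counted from the reactant at its lowest located minimum, unless something else is named. On the two barriers: the blind forecast that the methyl hydrogen path would have the lower barrier does not hold: the barrier in electronic energy above the reactant at its lowest located minimum at ωB97M-V/def2-TZVP//B3LYP-D3(BJ)/def2-SVP in the gas phase on the methylene hydrogen path, 34.0 kcal/mol, and that on the methyl hydrogen path, 34.7 kcal/mol, are about the same.

Next I follow each path to its transition state. For the bonds and atoms there, charges are IAO charges and bond orders are Wiberg bond orders in the IAO basis, at B3LYP-D3(BJ)/def2-SVP. The transition state is central in both paths.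

I start with H10. H10-O6 has made 47% of its change in bond order at the transition state of the methyl hydrogen path, and H10-C10 has made 48% of its change in bond order. At the transition state of the methyl hydrogen path, H10-C10 and H10-O6 are about equally far along.

I put the same question to H4. H4-O6 has made 48% of its change in bond order at the transition state of the methylene hydrogen path, and H4-C4 has made 50% of its change in bond order. At the transition state of the methylene hydrogen path, H4-C4 and H4-O6 are about equally far along. That leaves the carbon-sulfur bond on this path: C8-S2 and H4-C4 are about equally far along at the transition state of the methylene hydrogen path.

Now I set the two paths against each other. The barrier in electronic energy above the reactant at its lowest located minimum at ωB97M-V/def2-TZVP//B3LYP-D3(BJ)/def2-SVP in the gas phase of the methyl hydrogen path and that of the methylene hydrogen path lie 0.7 kcal/mol apart, which counts as about the same. The methylene hydrogen path and the methyl hydrogen path lie too close to name a winner.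

I check what the two transition states share. The two paths are about the same in the share of its change in bond order that C8-S2 has made, the charge on C8, the charge on S2 and the charge on O6, all at the transition state.

The atoms that differ are the moving hydrogen and its carbon, and I take them in turn. The calculation has H10 with a charge of 0.23 e at the transition state of the methyl hydrogen path and C10 with a charge of -0.44 e. Beside them stand H4 with a charge of 0.23 e at the transition state of the methylene hydrogen path and C4 with a charge of -0.29 e.

I turn to the two product sides. The reaction energy in electronic energy between the separate, relaxed molecules of the two sides at ωB97M-V/def2-TZVP//B3LYP-D3(BJ)/def2-SVP in the gas phase on the methylene hydrogen path, 18.1 kcal/mol, and that on the methyl hydrogen path, 18.2 kcal/mol, are about the same.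

One last check on the barriers: the barrier in electronic energy above the reactant at its lowest located minimum at B3LYP-D3(BJ)/def2-SVP in the gas phase on the methylene hydrogen path, 21.9 kcal/mol, and that on the methyl hydrogen path, 22.3 kcal/mol, are about the same.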